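In `C[C@H:4]1[C:7](=[O:8])[CH2:5][CH:1]=[C:6]1Br>>C/[CH:4]=[C:6](\Br)[CH:1]=[CH2:5].[C-:7]#[O+:8]` the bonds that have to break are C4-C7 and C5-C7. The step drawn here, read from left to right, is a cheletropic loss of carbon monoxide from a cyclic ketone to a diene. The reactant has a five-membered ring of C4, C7, C5, C1 and C6, with C7 as its carbonyl carbon, double-bonded to O8. C4 is a stereocentre that carries a methyl group and one hydrogen, C5 is a methylene carbon, and C1 carries one hydrogen and is double-bonded to C6, which carries the bromine. C7 departs with O8 as carbon monoxide, drawn with a carbon-oxygen triple bond and formal charges, negative on C7 and positive on O8. C4-C6 rises to a double bond, C1-C5 rises to a double bond, and C6-C1 drops to a single bond. The diene runs C5, C1, C6, C4, with a methylene end at C5, and the drawing places the methyl group on C4 cis to the bromine across C4-C6. A solvent model enters by single points alone, on the geometries optimised in the gas phase; as its zero a barrier has the reactant at its lowest located minimum; the level is B3LYP-D3(BJ)/def2-SVP throughout, and the kind of energy is electronic. This step's barrier stands at 51.8 kcal/mol in the gas phase and at 52.8 kcal/mol in a conductor-like polarizable continuum model of toluene; that makes a shift of +1.0 kcal/mol. Taking the 453 counted steps of the class together, the same change of medium shifts the barrier by +1.1 kcal/mol in the median, and by +0.6 kcal/mol to +1.4 kcal/mol in eight of ten; this step, itself counted, lies within that span. With a further step of the class in view, the barrier in the conductor-like model of toluene is estimated as the one in the gas phase plus 1.1 kcal/mol, the margin being 0.5 kcal/mol, the span's greatest distance from the median; what the margin covers is the shift's spread among the counted steps, not a model's error. With this step's own numbers the rule reads 51.8 kcal/mol plus 1.1 kcal/mol, or 52.9 kcal/mol, and the calculation in the conductor-like model of toluene has 52.8 kcal/mol; the two lie 0.1 kcal/mol apart, inside the margin; without the 1.1 kcal/mol of the rule the gap is 1.0 kcal/mol.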